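Start with the groups that sit on or next to the reacting atoms, and read them off the reaction as drawn: `Fc1cc(F)cc([C:7]2=[C:2](C(F)(F)F)[C@H:1]3CC[C@@H:5]2[C:8]3=[O:3])c1>>[O+:3]#[C-:8].Fc1cc(F)cc([C:7]2=[CH:5]CC[CH:1]=[C:2]2C(F)(F)F)c1`. As drawn, from left to right, this step is a cheletropic loss of carbon monoxide from a cyclic ketone to a diene.

What does C8 carry? It is the ketone carbon, double-bonded to O3, and its two other neighbours are C1 and C5. Each of those two carbons bears one hydrogen and stands at a ring junction. What else links C1 and C5? Two further paths do: one runs through two methylene groups, the other through C2 and C7. C2 and C7 are joined by a double bond. C2, next to C1, bears the trifluoromethyl group. C7, next to C5, bears a phenyl ring with two fluorine atoms, each meta to C7. Leave out the carbonyl carbon and you are looking at a six-membered carbon ring, spanned by a one-atom carbonyl bridge.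

Which bonds have to change? C5-C8 breaks, and C1-C8 breaks in the same step. Those are the two bonds lost, and they free C8 and O3 as carbon monoxide. C8-O3, a double bond in the ketone, is drawn as a triple bond in that small product, with a formal negative charge on C8 and a formal positive charge on O3. In the ring, C5-C7 rises to a double bond, C2-C1 rises to a double bond, and C7-C2 drops to a single bond.

What is new in the diene? Its six-membered ring has lost the bridge. C1 and C5 each bear one hydrogen and a new double bond, and C2 and C7 keep the trifluoromethyl group and the fluorinated phenyl ring.

Both barriers are electronic energies in the gas phase, counted from the reactant at its lowest located minimum, on geometries from B3LYP-D3(BJ)/def2-SVP. +2.4 kcal/mol: by so much this step's barrier moves from M06-2X/def2-TZVP, 36.1 kcal/mol, to ωB97M-V/def2-TZVP, 38.5 kcal/mol. In its class, 378 steps computed alike, the same change comes to +2.4 kcal/mol in the median and to between +2.0 kcal/mol and +2.7 kcal/mol in eight of ten: this step lies inside that span. In eight of ten or more of these steps the class's median, added to the barrier at M06-2X/def2-TZVP, gave the barrier at ωB97M-V/def2-TZVP to within 0.4 kcal/mol: on a next step of the class computed alike allow for that much. For this step the sum is 38.5 kcal/mol and the barrier at ωB97M-V/def2-TZVP 38.5 kcal/mol: 0.0 kcal/mol apart, within the allowance.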